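A: In `C[C:6]1(C)[CH:3]=[CH:4][C:1](c2ccncc2)=[CH:5][S:7]1>>C[C:6](C)=[CH:3]/[CH:4]=[C:1](/c1ccncc1)[CH:5]=[S:7]`, two methyl groups sit on C6 and a pyridine ring sits on C1. C6 is the saturated ring carbon, bonded to S7 and C3. C3, C4 and C5 each carry one hydrogen, and S7 carries no group at all.

B: What are the ring neighbours of C1?

A: C4 on one side and C5 on the other. C5 is bonded to S7, and that closes the ring. The structure on the left has a six-membered ring besides the pyridine; the structure on the right has only the pyridine ring.

B: Which bonds differ between the two drawings?

A: S7-C6 breaks. C6-C3 rises to a double bond, and C4-C1 rises to a double bond as well. S7-C5 rises to a double bond too, which gives the thiocarbonyl end of the chain. C3-C4 drops to a single bond, and C1-C5 drops to a single bond.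

B: Where do the substituents end up?

A: C6 keeps both methyl groups and becomes the far end of the chain. C1 keeps the pyridine ring. The step drawn here, read from left to right, is a six-electron ring opening of a 2H-thiopyran, in which the bond from sulfur to the saturated ring carbon breaks, to an open-chain thiocarbonyl compound with a cis middle double bond.

B: Three questions are open, then. How high is the barrier, from which point is it counted, and how far does the number move with the level and the medium?

A: Let us fix the terms for a start: the setting, unless another is named: electronic energy, ωB97M-V/def2-TZVP//B3LYP-D3(BJ)/def2-SVP, the gas phase; a barrier is measured from the reactant at its lowest located minimum. The calculation gives a 31.8 kcal/mol barrier at ωB97M-V/def2-TZVP//B3LYP-D3(BJ)/def2-SVP in the gas phase, in electronic energy, above the reactant at its lowest located minimum.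

B: The path has a minimum of its own at the reactant end. What does that starting point give?

A: That count yields a 31.8 kcal/mol barrier at ωB97M-V/def2-TZVP//B3LYP-D3(BJ)/def2-SVP in the gas phase, in electronic energy, above the minimum at the reactant end of the path.

B: Now keep the geometries and change the level. What does each one give?

A: The barrier in electronic energy above the reactant at its lowest located minimum in the gas phase, always with the saddle point and the minima on both sides as optimised at B3LYP-D3(BJ)/def2-SVP, comes to 23.7 kcal/mol at B3LYP-D3(BJ)/def2-SVP, 29.5 kcal/mol at M06-2X/6-311+G(d,p), 29.8 kcal/mol at M06-2X/6-31G(d) and 31.8 kcal/mol at ωB97M-V/def2-TZVP.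

B: Against the level that supplied the geometries, what are the shifts?

A: From B3LYP-D3(BJ)/def2-SVP to M06-2X/6-311+G(d,p)//B3LYP-D3(BJ)/def2-SVP the barrier, counted from the reactant at its lowest located minimum, rises by 5.8 kcal/mol; both barriers are in electronic energy in the gas phase. Next, from B3LYP-D3(BJ)/def2-SVP to M06-2X/6-31G(d)//B3LYP-D3(BJ)/def2-SVP the barrier, counted from the reactant at its lowest located minimum, rises by 6.1 kcal/mol; both barriers are in electronic energy in the gas phase.

B: What happens once a continuum medium surrounds the molecule?

A: At B3LYP-D3(BJ)/def2-SVP, in electronic energy, a conductor-like polarizable continuum model of acetonitrile in place of the gas phase moves the barrier, counted from the reactant at its lowest located minimum, by 0.6 kcal/mol, which counts as about the same. At B3LYP-D3(BJ)/def2-SVP, in electronic energy, the SMD (solvation model based on density) continuum model of acetonitrile in place of the gas phase moves the barrier, counted from the reactant at its lowest located minimum, by 0.6 kcal/mol, which counts as about the same. The second solvent comes next. At B3LYP-D3(BJ)/def2-SVP, in electronic energy, a conductor-like polarizable continuum model of toluene in place of the gas phase moves the barrier, counted from the reactant at its lowest located minimum, by 0.3 kcal/mol, which counts as about the same. At B3LYP-D3(BJ)/def2-SVP, in electronic energy, the SMD (solvation model based on density) continuum model of toluene in place of the gas phase moves the barrier, counted from the reactant at its lowest located minimum, by 0.3 kcal/mol, which counts as about the same.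

B: Where does the step lead?

A: The step has a reaction energy of 25.8 kcal/mol at ωB97M-V/def2-TZVP//B3LYP-D3(BJ)/def2-SVP in the gas phase, in electronic energy, between the minima at the two ends of the path. It has a reaction energy of 20.0 kcal/mol at B3LYP-D3(BJ)/def2-SVP in the gas phase, in electronic energy, between the minima at the two ends of the path.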